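Start with what you can see in the drawing. In the alcohol `C[C@H:3]([OH:6])c1ccoc1`, the carbon C3 carries a methyl group, a furyl ring, the hydroxyl oxygen O6 and the hydrogen H3, and H6 sits on O6. In its partner, the aldehyde `[O:5]=[CH:2]CF`, the carbon C2 is double-bonded to O5 and carries a fluoromethyl group. Now put both sides of the step in front of you: `C[C@@H:3](c1ccoc1)[OH:6].FC[CH:2]=[O:5]>>C[C:3](c1ccoc1)=[O:6].FC[CH2:2][OH:5]`. As drawn, from left to right, this step is an uncatalysed transfer of two hydrogens from an alcohol to a carbonyl group.

Compare the two sides and you can name the changes. H3-C2 and H6-O5 form, while H3-C3 and O6-H6 break. C3-O6 rises to a double bond, and C2-O5 drops to a single bond.

What might you make of those groups? The forecaster reasoned that the furyl ring would ease the loss of H3 from C3 and that the fluoromethyl group would make C2 eager to accept it. It reasoned that the same group would make O5 a poorer base, so H6 should trail H3. The forecaster expected H3-C2 to change before O6-H6. It concluded that the path would run in two stages, with H6 completing its move only after H3 had crossed. It reasoned that two strong bonds would weaken at once and that the furyl and fluoro groups would not remove that cost. It expected the transition state to be central.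

Now walk along the path with the calculation. For the energies, the level is B3LYP-D3(BJ)/def2-SVP in the gas phase, the energies are given in electronic energy and a barrier is counted from the complex of the two partners, unless something else is named. For the bonds, the charges are IAO charges and the bond orders are of Wiberg's kind, in the IAO basis.

Take H3 and H6, each with its two neighbours: the point at 27% of the stretch of the path in which the bonds change has an electronic energy at B3LYP-D3(BJ)/def2-SVP in the gas phase of 12.7 kcal/mol above the complex of the two partners, with 1.68 Å for H3-C2 (bond order 0.12), 1.62 Å for H6-O5 (0.12), 1.12 Å for H3-C3 (0.80), 0.98 Å for O6-H6 (0.75).

Where does the transition state lie? The transition state comes at 54% of the stretch of the path in which the bonds change. The blind forecast that the transition state would be central holds: early or late is judged here by the bond orders: on average the four forming and breaking bonds have come 46% of their way at the transition state (early under 40%, late over 60%), which makes it central; the place on the way, in per cent of the stretch, is a second measure.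

How high is that crossing? The calculation puts it at a barrier that comes to 29.7 kcal/mol in electronic energy above the complex of the two partners at ωB97M-V/def2-TZVP//B3LYP-D3(BJ)/def2-SVP in the gas phase. Beside it you can set a barrier that comes to 22.7 kcal/mol in electronic energy above the complex of the two partners at B3LYP-D3(BJ)/def2-SVP in the gas phase. The blind forecast of 35.0 kcal/mol for the barrier in electronic energy above the complex of the two partners at B3LYP-D3(BJ)/def2-SVP in the gas phase came out 12.3 kcal/mol too high.

Do the two bonds that break move one after the other? Along the path H3-C3 and O6-H6 change together.

And how do H3-C2 and O6-H6 compare along the path? The blind forecast that H3-C2 would change before O6-H6 along the path stays open: the calculation does not settle it.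

Turning to the shape of the path, the forecast that the path would run in two stages does not hold: the path has a single stage.

Now look once more at the former H3 on C2 and the former H6 on O5: the point at 99% of the stretch of the path in which the bonds change has an electronic energy at B3LYP-D3(BJ)/def2-SVP in the gas phase of 2.2 kcal/mol below the complex of the two partners, with 1.10 Å for H3-C2 (bond order 0.91), 0.98 Å for H6-O5 (0.76), 2.03 Å for H3-C3 (0.03), 1.65 Å for O6-H6 (0.11). The path goes on beyond the point at 99% of that stretch: the energy there is still 7.2 kcal/mol above the minimum at the product end of the path. The step as a whole has a reaction energy that comes to -9.4 kcal/mol in electronic energy between the minima at the two ends of the path at B3LYP-D3(BJ)/def2-SVP in the gas phase.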